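The acetoxymethyl member: `CC(=O)OC[C:8]1=[CH:9][C@H:4](C)[S:1](=O)(=O)[CH2:3]1>>CC(=O)OC[C:8](/[CH:9]=[CH:4]/C)=[CH2:3].O=[S:1]=O`

The 4-pyridyl member: `C[C@H:4]1[CH:9]=[C:8](c2ccncc2)[CH2:3][S:1]1(=O)=O>>C/[CH:4]=[CH:9]/[C:8](c1ccncc1)=[CH2:3].O=[S:1]=O`

One class holds both reactions shown: taken from left to right as drawn, either one is a cheletropic loss of sulfur dioxide from a 3-sulfolene to a diene.

Both left-hand sides hold the same five-membered ring of one sulfur and four carbons, with two oxygens on the sulfur, one ring double bond and a methyl group on a ring carbon. Going round the ring from the sulfur, S1, come the methylene carbon C3, then C8 and C9, which share the double bond, then C4, which bears the methyl group and closes the ring back to S1. Both right-hand sides hold two molecules: sulfur dioxide, which contains S1 and its two oxygens, and an open-chain diene with the four carbons. C4-S1 and C3-S1 break. C4-C9 rises to a double bond, drawn trans, and C8-C3 rises to a double bond. C9-C8 drops to a single bond. The stereocentre at C4 is gone on the right-hand side.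

The one group that is changed stands on C8: an acetoxymethyl group in the acetoxymethyl member, a 4-pyridyl ring in the 4-pyridyl member. On both sides of each reaction it sits directly on C8, an atom whose bonds change, and on the right-hand side C8 is an inner carbon of the diene, with C3 as its methylene end.

The level B3LYP-D3(BJ)/def2-SVP and electronic energy are common to the four reaction energies; a reaction energy is, for both members, the difference between the separate, relaxed molecules of the two sides, left-hand side subtracted from right-hand side; reactants and products keep their gas-phase structures, and the solvent model is applied to these in a single-point calculation; a difference of 1.0 kcal/mol or less is too close to call; above that, the lower reaction energy is the more negative or less positive one.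

In the gas phase the acetoxymethyl member shows a reaction energy of 8.8 kcal/mol, the 4-pyridyl member one of 9.7 kcal/mol: a difference of 0.9 kcal/mol, too close to call.

The acetoxymethyl member's reaction energy in a conductor-like polarizable continuum model of acetonitrile amounts to 12.1 kcal/mol, the 4-pyridyl member's to 13.8 kcal/mol, so that the acetoxymethyl member lies 1.7 kcal/mol lower.

The difference, the 4-pyridyl member's reaction energy less the acetoxymethyl member's, is itself a reaction energy: that of a formal exchange, the 4-pyridyl member's reaction run forwards and the acetoxymethyl member's run backwards.

On going from the gas phase to the conductor-like model of acetonitrile the reaction energy of the acetoxymethyl member shifts by +3.3 kcal/mol, the one of the 4-pyridyl member by +4.1 kcal/mol; the difference between the two changes by 0.8 kcal/mol, from +0.9 kcal/mol to +1.7 kcal/mol.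

In this class, where 365 pairs of 285 reactions are counted, a reaction energy shifts by 3.2 kcal/mol in the median, a difference by 0.5 kcal/mol (sizes only); eight in ten differences change by 0.9 kcal/mol at most; for the 269 pairs that can be ranked in the gas phase, the ranking in the conductor-like model of acetonitrile is the same in 258, reversed in none and too close to call in 11; this pair was itself counted.

Given a further pair from this class, take the difference in the conductor-like model of acetonitrile to be its value in the gas phase: within 0.9 kcal/mol of that value eight times out of ten; in 258 of the 269 ranked pairs the lower member stays the same; the 0.5 kcal/mol of a difference compares with 3.2 kcal/mol for a reaction energy on its own: at least double; the 0.9 kcal/mol reflects how the differences scatter, not how accurate the continuum model is.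

This pair's own difference changes by 0.8 kcal/mol between the two settings, within the rule's 0.9 kcal/mol; the call is too close in the gas phase; in the conductor-like model of acetonitrile the lower reaction energy belongs to the acetoxymethyl member.

How often such an estimate holds was counted on some computed cases of the class; for further cases it may hold less often.

The gas-phase reaction energies are better taken from ωB97M-V/def2-TZVP, which on the same geometries gives +17.7 kcal/mol for the acetoxymethyl member and +17.7 kcal/mol for the 4-pyridyl member.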